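`CO[C:6]1=[C:1](F)[CH2:4][S:5](=O)(=O)[CH2:2]1`

A methoxy group sits on C6, joined through its oxygen, and a fluorine atom sits on C1 of `CO[C:6]1=[C:1](F)[CH2:4][S:5](=O)(=O)[CH2:2]1`; these two carbons share the ring's double bond. Each of them has a methylene neighbour: C2 stands next to C6, and C4 next to C1. Both methylene carbons are bonded to S5, a sulfone sulfur that stands between them and carries two oxygen atoms by double bonds. The ring of this molecule has five members, four carbons and one sulfur. In the reaction, C4-S5 breaks and C2-S5 breaks in the same step, which opens the ring and removes S5 with its two oxygens from the carbon chain as a separate molecule. In the chain of four carbons that remains, C4-C1 rises to a double bond, C6-C2 rises to a double bond, and C1-C6 drops to a single bond. One product is the open-chain diene `CO[C:6]([C:1](F)=[CH2:4])=[CH2:2]`, in which C4 and C2 are now terminal methylene carbons of the new double bonds. The other product, `O=[S:5]=O`, is sulfur dioxide, in which S5 now has no bond to carbon.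

A card (the numbers of one class's reactions, counted together) of this reaction's class rests on 34 reactions that we have computed ourselves; each is, as drawn, a cheletropic loss of sulfur dioxide from a 3-sulfolene to a diene; they all start from a 3,4-disubstituted 3-sulfolene with a chloro, methoxy, methoxycarbonyl or trifluoromethyl group on a double-bond carbon of the ring; each holds 9 to 13 non-hydrogen atoms in all. The card's reactions differ from one another in the group on the other double-bond carbon. Energies are electronic energies at ωB97M-V/def2-TZVP//B3LYP-D3(BJ)/def2-SVP in the gas phase; a barrier counts from the minimum at the reactant end of the path. The card's barriers have a median of 33.9 kcal/mol; eight of ten lie between 30.8 kcal/mol and 35.3 kcal/mol. The card's test on itself: each member is left out in turn and given the median of the others; the mean absolute error is 1.7 kcal/mol, and 68% of the estimates lie within two kcal/mol. Estimated from the other members alone, this reaction's barrier is 34.0 kcal/mol. The calculation on this reaction itself puts the barrier at 30.3 kcal/mol. Of the card's barriers eight in ten fill a range, and this one lies under its lower end. 3.7 kcal/mol too high: so the estimate came out, a miss larger than the card's mean error of 1.7 kcal/mol. The two breaking bonds go by length on the card: the shorter of each reaction with the shorter ones, the longer with the longer; at the saddle point, the shorter breaking bond (C2-S5 here): between 2.07 Å and 2.23 Å in eight of ten of the card's reactions, 2.20 Å by the card's estimate, 2.08 Å in the calculation; the longer breaking bond (C4-S5 here): between 2.36 Å and 2.42 Å in eight of ten of the card's reactions, 2.40 Å by the card's estimate, 2.35 Å in the calculation.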